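`C[Se@:3](=[O:8])[C@:9]1(c2c(F)c(F)c(F)c(F)c2F)CCC[CH2:2]1`

H2-O8 forms in the step `C[Se@:3](=[O:8])[C@:9]1(c2c(F)c(F)c(F)c(F)c2F)CCC[CH2:2]1>>C[Se:3][OH:8].Fc1c(F)c(F)c([C:9]2=[CH:2]CCC2)c(F)c1F`. H2-C2 breaks. C9-Se3 breaks. As drawn, from left to right, this step is a selenoxide syn elimination.

The left side is a single molecule built on a five-membered carbon ring. One ring carbon, C9, carries a pentafluorophenyl group, a benzene ring with fluorine on all five open positions, and it also carries the selenium atom Se3. Se3 bears a methyl group and a doubly bonded oxygen, O8. The ring neighbour of C9 on the labelled side is C2, a methylene carbon with two hydrogens, and H2 is one of them. The remaining three ring atoms are methylene carbons as well.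

The right side holds two separate molecules. In one, Se3 is bonded to a methyl group and to O8, and O8 carries the former H2 as a hydroxyl group on selenium. The other is a cyclopentene with the pentafluorophenyl group on C9 and one hydrogen on C2.

H2 passes from C2 to O8. Se3-O8 drops to a single bond. C2-C9 rises to a double bond, the one alkene of the product ring. At the transition state, O8, Se3, C9, C2 and H2 form a ring of five atoms. The carbon that gives up selenium is C9, and the carbon that gives up hydrogen is C2, its direct neighbour.

Each reaction energy is taken between the separate, relaxed molecules of the two sides; the geometries come from B3LYP-D3(BJ)/def2-SVP and stay the same at both levels; all energies are electronic energies in the gas phase. At B3LYP/def2-SVP this step's reaction energy is -13.9 kcal/mol; at B3LYP-D3(BJ)/def2-SVP it is -1.9 kcal/mol; the shift is +12.0 kcal/mol. Over 99 counted steps of this class, the same change of level shifts the reaction energy by +8.2 kcal/mol in the median, by +6.4 kcal/mol to +11.7 kcal/mol in eight of ten; among those counted, this step lies over that span. For a further step in this class, the class's rule gives its reaction energy at B3LYP-D3(BJ)/def2-SVP as the one at B3LYP/def2-SVP plus 8.2 kcal/mol, allowing 3.5 kcal/mol, as far as that span reaches from the median; the margin is on the shift between the two levels alone, not on how accurate either level is. Worked on this step, -13.9 kcal/mol plus 8.2 kcal/mol makes -5.7 kcal/mol, where B3LYP-D3(BJ)/def2-SVP gives -1.9 kcal/mol, a gap of 3.8 kcal/mol, outside the margin.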